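The groups on the reacting atoms can be read straight off the drawing: `FC(F)(F)[C:2]#[N+:4][O-:9].COC[C:5](C(F)F)=[O:1]>>COC[C@@:5]1(C(F)F)[O:9][N:4]=[C:2](C(F)(F)F)[O:1]1`. As drawn, from left to right, this step is a 1,3-dipolar cycloaddition of a nitrile oxide to a carbonyl group.

The nitrile oxide is `[O-:9][N+:4]#[C:2]C(F)(F)F`. Its carbon, C2, carries a trifluoromethyl group and a triple bond to N4. N4 bears the formal plus charge and is bonded to O9, which bears the formal minus charge. The three atoms C2, N4 and O9 are the part of this molecule that reacts.

The partner is the ketone `COC[C:5](=[O:1])C(F)F`. Its carbonyl carbon, C5, has a double bond to O1 and carries two different groups: a difluoromethyl group and a methoxymethyl group, the latter attached through its methylene carbon. C2 and C5 each bear a carbon with fluorine on it.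

Two bonds form in this step. C2-O1 is a new bond, joining the carbon of the nitrile oxide to the oxygen of the carbonyl group. O9-C5 is a new bond too, joining the oxygen of the nitrile oxide to the carbonyl carbon. C2-N4 drops to a double bond, and O1-C5 drops to a single bond. At the saddle point the reacting atoms C2, N4, O9, C5 and O1 form a ring of five atoms.

The product, `COC[C@@:5]1(C(F)F)[O:9][N:4]=[C:2](C(F)(F)F)[O:1]1`, has a new five-membered ring made of two carbons, two oxygens and one nitrogen, with no formal charge on N4 or O9. C2 now bears the trifluoromethyl group, O1 and a double bond to N4. C5 now bears O1, O9, the difluoromethyl group and the methoxymethyl group; with four different groups on it, it is drawn as one mirror form.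

Counted from the separated molecules; in this class two molecules meet at the saddle point; all at B3LYP-D3(BJ)/def2-SVP in the gas phase, the geometries and harmonic frequencies too. Vibrations keep half a quantum each even at absolute zero: the zero-point energy; its change on the way to the saddle point goes into the barrier. In electronic energy 8.6 kcal/mol, with zero-point energy 9.3 kcal/mol: this reaction's correction comes to +0.7 kcal/mol. Four in five of 47 counted reactions of the class show a correction from +0.7 kcal/mol to +1.7 kcal/mol, median +1.0 kcal/mol. A margin of 0.7 kcal/mol around the electronic barrier plus 1.0 kcal/mol took in at least four in five of these reactions: keep it for a further reaction. 8.6 kcal/mol plus 1.0 kcal/mol makes 9.6 kcal/mol; computed: 9.3 kcal/mol; the gap, 0.3 kcal/mol, lies inside the margin.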